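The starting material is an open chain: a primary amide whose carbonyl carbon hangs on a methyl-bearing carbon, and next to that an alkene carrying a methyl group at one end and an amino group at the other. The product is a cyclopropane. `C/[C:9](=[CH:4]\N)[CH:8](C)[C:3](N)=O>>C[C:9]1([C:3](N)=O)[CH:4](N)[CH:8]1C` As drawn, C8-C4 forms, C3-C9 forms and C8-C3 breaks.

In the order reactant end of the path, transition state, product end, the bonds that change have these Wiberg orders (IAO basis, at B3LYP-D3(BJ)/def2-SVP): C8-C4 0.01, 0.35, 0.94; C3-C9 0.01, 0.89, 0.94; C8-C3 0.92, 0.51, 0.01; C9-C4 1.74, 1.16, 0.95.

C3-C9 ties the amide carbonyl carbon to the methyl-bearing alkene carbon, and C8-C4 is the bond that closes the three-membered ring. In the calculation, at the transition state C3-C9, which forms, has gone through 95% of its change in bond order, the most among the bonds that form or break, and C8-C4, which forms, through 36%, the least. The synchronicity at the transition state is 0.70: it is counted only over the bonds that form or break (C8-C4, C3-C9 and C8-C3), not over those that only change their order, and 1 would mean that all of them have gone through the same share of their change in bond order.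

Again reactant end, transition state, product end of the path: the labelled atoms' IAO charges, at B3LYP-D3(BJ)/def2-SVP, in e: C8 -0.14, -0.19, -0.13; C3 0.43, 0.40, 0.43; C9 -0.09, -0.02, -0.03; C4 -0.05, 0.08, -0.02.

C4 is the alkene carbon that holds the amino group, and in the product it is a ring carbon. The computed charges show that on the way to the transition state C4 has become more positive by 0.13 e: the largest such shift among the labelled atoms. Reactant end of the path, transition state, product end: in that order, the sum of the Wiberg orders of the changing bonds that end at one atom: C4 (C8-C4 and C9-C4): 1.75, 1.51, 1.89, the transition state's the lowest of the three.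

For the amide group's walk from C8 to C9 with ring closure in the same step, the calculation gives a barrier of 86.1 kcal/mol in electronic energy above the minimum at the reactant end of the path at ωB97M-V/def2-TZVP//B3LYP-D3(BJ)/def2-SVP in the gas phase.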